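Two computed cases are set side by side: `O[CH:15]1N[CH:2]=[CH:14][NH:3]1>>[H]/[O+]=[C:15]1/N[CH2:2][CH-:14][NH:3]1` and `O[CH:12]([OH:8])[CH2:4]C[CH:11]=[O:1]>>O[CH:12]=[O:8].C1[CH:11]([OH:1])[CH2:4]1`. Do the barriers of these reactions keep their order, and their distance from one another, on the way from electronic energy to free energy?

The reactant of the first reaction, `O[CH:15]1N[CH:2]=[CH:14][NH:3]1`, is a five-membered ring drawn free of formal charges. Its ring atoms are C15, an unlabelled nitrogen, C2, C14 and N3. C15 carries a hydroxyl group and the hydrogen H15. It is bonded to both nitrogen atoms, each of which bears a hydrogen of its own. C2 and C14 are joined by the one double bond of the ring. In the reaction C15-H15 breaks and C2-H15 forms. H15 leaves the carbon that bears the hydroxyl group and arrives at a carbon of the former double bond; both carbons are bonded to the unlabelled nitrogen. C2-C14 drops to a single bond. The product, `[H]/[O+]=[C:15]1/N[CH2:2][CH-:14][NH:3]1`, is still one five-membered ring. C2 is now a saturated carbon with two hydrogens. C14 is drawn with a formal negative charge. The oxygen on C15 still carries its hydrogen and is drawn with a double bond to C15 and a formal positive charge. Nothing has left the molecule and the ring has stayed closed. What is new at the end is the hydrogen on C2 and the pair of opposite formal charges.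

The reactant of the second reaction, `O[CH:12]([OH:8])[CH2:4]C[CH:11]=[O:1]`, is an open chain of four carbons. At one end stands the aldehyde group, C11 with its oxygen O1. At the other end stands C12, which carries two hydroxyl groups; one of them is O8 with the hydrogen H8. Two methylene groups link the ends: C4, bonded to C12, and an unlabelled carbon, bonded to C11. Two bonds form and two break. C4-C11 forms and closes a three-membered ring made of C4, the unlabelled carbon and C11. C12-C4 breaks and cuts the carbon with the two oxygens off the chain. O8-H8 breaks and O1-H8 forms, which passes H8 from the diol end to the aldehyde oxygen. C12-O8 rises to a double bond, and C11-O1 drops to a single bond. At the transition state the reacting atoms form a ring of six atoms: C4, C11, O1, H8, O8 and C12. The products are formic acid, `O[CH:12]=[O:8]`, and cyclopropanol, `C1[CH:11]([OH:1])[CH2:4]1`, both drawn free of formal charges.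

Read off the drawings alone, the two cases have some things in common. Each starts from a single uncharged molecule. Each has a hydroxyl group on a carbon that is bonded to a further heteroatom, and in each a hydrogen changes its partner. They also part in many respects. One hydrogen goes from carbon to carbon, the other from oxygen to oxygen. One molecule holds nitrogen, the other none. One keeps a ring that it already had, the other builds a ring from a chain. One ends with formal charges, the other does not. On the count of molecules and the part of hydrogen, the second reaction's one reactant molecule ends as two molecules, the first reaction's stays one; in both a hydrogen is among the atoms whose bonds form or break.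

Next come the barriers. The level is ωB97M-V/def2-TZVP on geometries from B3LYP-D3(BJ)/def2-SVP in the gas phase throughout; each barrier is counted from the minimum at the reactant end of the path. Zero-point and thermal terms come from the frequencies at B3LYP-D3(BJ)/def2-SVP, at 298.15 K. For the first reaction, in kcal/mol: 71.8 in electronic energy, 68.3 with zero-point energy, 68.1 as an enthalpy, 68.6 as a free energy (harmonic, 1 atm), 68.6 as a free energy (low modes after Grimme, 1 M). The second reaction's barrier in kcal/mol: electronic energy 69.0; with zero-point energy 66.5; enthalpy 66.1; free energy (harmonic, 1 atm) 66.9; free energy (low modes after Grimme, 1 M) 67.0.

What does the step from electronic energy to zero-point-corrected energy do in each case? In the calculation, zero-point energy shifts the first reaction's barrier by -3.5 kcal/mol and the second reaction's by -2.5 kcal/mol; 1.0 kcal/mol lies between the two steps, and the lower one is the first reaction's. And the step that brings in the free energy? Here going from enthalpy to free energy (harmonic, 1 atm) moves the first reaction's barrier by +0.5 kcal/mol and the second's by +0.8 kcal/mol: about the same step in both.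

How do the two zero-point steps stand among computed reactions of their own kinds? Among those that keep their molecule whole, the first reaction's zero-point step, -3.5 kcal/mol, lies between the first and the last tenth of the 5,363 computed reactions in which one molecule stays one: median -2.2 kcal/mol, first and last tenth -3.9 kcal/mol and -0.9 kcal/mol. For the other kind, -2.5 kcal/mol is the second reaction's zero-point step; the 1,588 computed reactions in which one molecule ends as more have a median of -4.2 kcal/mol, with the first tenth at -6.1 kcal/mol and the last at -2.3 kcal/mol: it lies between the two tenths.

The last of the five kinds of energy also changes the standard state. Moving the standard state from 1 atm to 1 M leaves both free-energy barriers as they are: in each reaction one species goes in and one saddle point comes out.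

The opening question can now be taken up: in electronic energy the first reaction's barrier is the higher by 2.8 kcal/mol, in free energy (low modes after Grimme, 1 M) by 1.6 kcal/mol: the gap has shrunk by 1.2 kcal/mol. How does this pair stand beside other pairs of its kind? Against the run of pairs of this kind, of which 73 in 100 show it, the reaction whose molecule ends as more does not have the lower zero-point step.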